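What path takes `O=[C:2]1[CH2:1][CH:7]=[C:8](C(F)(F)F)[CH2:3][O:5]1` to carbon dioxide and the diene `C=CC(=C)C(F)(F)F`, how high is its barrier, and what does its transition state look like?

The forecaster's first thought on seeing these structures was that the ring should split in a single cyclic shift of six electrons. The reactant is a six-membered ring. C2 carries the carbonyl oxygen, O5 links C2 to C3, C1 links C2 to C7, and C7 and C8 share the ring double bond, with the trifluoromethyl group on C8. Two bonds break, C1-C2 and C3-O5. C1-C7 and C8-C3 rise to double bonds, as does O5-C2, and C7-C8 drops to a single bond. C2 and O5 leave as carbon dioxide, while C1, C7, C8 and C3 make up the chain of the diene.

The forecaster reasoned that this extrusion would need strong heating. It argued that the cyclic array and the stable linear product would keep the cost beneath that of a simple alkane fragmentation. The forecaster judged that the two breaking bonds would stretch unequally. It reasoned that C1-C2 would be the further stretched because it should be the weaker bond next to the carbonyl and should lead to the stable carbonyl product. The forecaster expected C3-O5 to trail because oxygen would give up a strong bond and the cumulene character of carbon dioxide should develop only at the end. It pictured both partial bonds as roughly midway, and it concluded that the transition state would be central.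

The saddle point between reactant and products has a single imaginary frequency of 624i cm-1. Of the stretching of the two breaking bonds in the imaginary mode, C1-C2 makes up 66%. For the carbon-carbon bond, the optimised structures have a C1-C2 distance of 1.52 Å at the reactant end of the path and a C1-C2 distance of 1.83 Å at the transition state. The forecast of 2.35 Å for C1-C2 was 0.52 Å too long. The carbon-oxygen bond appears with a C3-O5 distance of 1.42 Å at the reactant end of the path and a C3-O5 distance of 2.10 Å at the transition state. The forecast of 2.05 Å for C3-O5 was 0.05 Å too short, which counts as a hit.

Distances alone leave the electronic picture open, and here bond orders are Wiberg bond orders in the IAO basis and charges are IAO charges. The breaking pair stands at C1-C2 with a bond order of 0.55 at the transition state and C3-O5 with a bond order of 0.32. Around the ring, the saddle point has C1-C7 with a bond order of 1.35, C8-C3 with a bond order of 1.45 and O5-C2 with a bond order of 1.52. The remaining ring bond appears as C7-C8 with a bond order of 1.37. The ring oxygen carries a charge of -0.32 e on O5 at the reactant end of the path and a charge of -0.41 e on O5 at the transition state. Its carbonyl neighbour carries a charge of 0.52 e on C2 at the reactant end of the path and a charge of 0.54 e on C2 at the transition state. Measured against the two ends of the path, C1-C2 has made 42% of its change in bond order, and C3-O5 has made 66% of its change in bond order. C3-O5 is further along than C1-C2 at the transition state. The blind forecast that C1-C2 would be the further stretched, with C3-O5 trailing, does not hold. The two breaking bonds have made 54% of their change in bond order on average at the transition state. The blind forecast that the transition state would be central holds: the transition state is central.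

What remains is the height of the climb, and the level is B3LYP-D3(BJ)/def2-SVP in the gas phase and the energies are given in free energy (low modes after Grimme, 1 atm), unless something else is named; a barrier is counted from the reactant at its lowest located minimum. The step as a whole comes with a -11.9 kcal/mol reaction energy in free energy (low modes after Grimme, 1 atm) between the separate, relaxed molecules of the two sides at B3LYP-D3(BJ)/def2-SVP in the gas phase. Going from the gas phase to a conductor-like polarizable continuum model of acetonitrile at B3LYP-D3(BJ)/def2-SVP, in electronic energy, lowers the barrier, counted from the reactant at its lowest located minimum, by 1.2 kcal/mol. Turning to free energy on the same structures, one functional gives a barrier in free energy (low modes after Grimme, 1 atm) above the reactant at its lowest located minimum at B3LYP/6-31G(d)//B3LYP-D3(BJ)/def2-SVP in the gas phase that comes to 39.1 kcal/mol. A second gives a barrier in free energy (low modes after Grimme, 1 atm) above the reactant at its lowest located minimum at M06-2X/def2-TZVP//B3LYP-D3(BJ)/def2-SVP in the gas phase that comes to 45.5 kcal/mol. A third gives a barrier in free energy (low modes after Grimme, 1 atm) above the reactant at its lowest located minimum at ωB97X-D/def2-SVP//B3LYP-D3(BJ)/def2-SVP in the gas phase that comes to 46.8 kcal/mol. The reference calculation has a barrier in free energy (low modes after Grimme, 1 atm) above the reactant at its lowest located minimum at B3LYP-D3(BJ)/def2-SVP in the gas phase that comes to 39.4 kcal/mol. The blind forecast of 37.0 kcal/mol for the barrier in free energy (low modes after Grimme, 1 atm) above the reactant at its lowest located minimum at B3LYP-D3(BJ)/def2-SVP in the gas phase was 2.4 kcal/mol too low.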